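In the drawn reactant `[CH2:4]=[CH:6][CH2:9][C@:2](C)([CH:8]=[CH2:1])COC(C)=O`, C2 is a quaternary carbon. It bears a methyl group, a methylene carrying the ester group, the vinyl unit C8 and C1, and the allyl chain running through C9, C6 and C4. The new bond C4-C1 forms between the two alkene ends, and C9-C2 breaks. C6-C9 and C2-C8 rise to double bonds, while C4-C6 and C8-C1 drop to single bonds. The six reacting atoms form a ring, and the transition state has the chair shape.

As drawn, from left to right, this step is a Cope rearrangement.

The forecaster reasoned that a bond at a quaternary carbon would be weak. Easing the breaking of C9-C2 should then bring the barrier down. The forecaster judged the ester group a remote spectator. The forecaster reasoned that the product would gain a trisubstituted alkene at C2-C8 and lose the quaternary centre. Both changes should favour the product, so the step should run downhill.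

Turning to the height of the saddle point, what follows is electronic energy at ωB97M-V/def2-TZVP on geometries from B3LYP-D3(BJ)/def2-SVP in the gas phase wherever nothing else is named, with each barrier counted from the reactant at its lowest located minimum. On that footing the calculation arrives at a barrier of 38.1 kcal/mol in electronic energy above the reactant at its lowest located minimum at ωB97M-V/def2-TZVP//B3LYP-D3(BJ)/def2-SVP in the gas phase. The blind forecast of 30.0 kcal/mol for the barrier in electronic energy above the reactant at its lowest located minimum at ωB97M-V/def2-TZVP//B3LYP-D3(BJ)/def2-SVP in the gas phase was 8.1 kcal/mol too low.

That bare electronic value is the start of a series. With zero-point energy included, the saddle point stands at a barrier of 37.3 kcal/mol in electronic energy with zero-point energy above the reactant at its lowest located minimum at ωB97M-V/def2-TZVP//B3LYP-D3(BJ)/def2-SVP in the gas phase. Going from electronic energy to electronic energy with zero-point energy at B3LYP-D3(BJ)/def2-SVP in the gas phase moves the barrier, counted from the reactant at its lowest located minimum, by 0.8 kcal/mol, which counts as about the same. Enthalpy comes next, with a barrier of 36.8 kcal/mol in enthalpy above the reactant at its lowest located minimum at ωB97M-V/def2-TZVP//B3LYP-D3(BJ)/def2-SVP in the gas phase. Going from electronic energy to enthalpy at B3LYP-D3(BJ)/def2-SVP in the gas phase lowers the barrier, counted from the reactant at its lowest located minimum, by 1.3 kcal/mol. The harmonic treatment of free energy yields a barrier of 37.8 kcal/mol in free energy (harmonic, 1 atm) above the reactant at its lowest located minimum at ωB97M-V/def2-TZVP//B3LYP-D3(BJ)/def2-SVP in the gas phase. Going from electronic energy to free energy (harmonic, 1 atm) at B3LYP-D3(BJ)/def2-SVP in the gas phase moves the barrier, counted from the reactant at its lowest located minimum, by 0.3 kcal/mol, which counts as about the same.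

The treatment of low modes after Grimme gives each vibration an entropy between that of a harmonic oscillator and that of a free rotor, the softer the vibration the closer to the rotor, while zero-point energy and enthalpy stay harmonic. Applied to this saddle point, it gives a barrier of 37.9 kcal/mol in free energy (low modes after Grimme, 1 atm) above the reactant at its lowest located minimum at ωB97M-V/def2-TZVP//B3LYP-D3(BJ)/def2-SVP in the gas phase. Changing the standard state gives a barrier of 37.8 kcal/mol in free energy (harmonic, 1 M) above the reactant at its lowest located minimum at ωB97M-V/def2-TZVP//B3LYP-D3(BJ)/def2-SVP in the gas phase and a barrier of 37.9 kcal/mol in free energy (low modes after Grimme, 1 M) above the reactant at its lowest located minimum at ωB97M-V/def2-TZVP//B3LYP-D3(BJ)/def2-SVP in the gas phase.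

Then there is the starting point of the count, where the calculation also has a barrier of 37.7 kcal/mol in electronic energy above the minimum at the reactant end of the path at ωB97M-V/def2-TZVP//B3LYP-D3(BJ)/def2-SVP in the gas phase.

The far end of the step remains, and for it the calculation has a -2.6 kcal/mol reaction energy in electronic energy between the separate, relaxed molecules of the two sides at ωB97M-V/def2-TZVP//B3LYP-D3(BJ)/def2-SVP in the gas phase. The blind forecast of -7.0 kcal/mol for the reaction energy in electronic energy between the separate, relaxed molecules of the two sides at ωB97M-V/def2-TZVP//B3LYP-D3(BJ)/def2-SVP in the gas phase was 4.4 kcal/mol too low.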